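The reactant `CCC(=O)[C:9]([CH2:6][O:2][CH:5]=[CH2:8])=[CH2:7]` carries a propanoyl group on C9, and C9 also holds a double bond to the methylene end C7 and a single bond to the methylene carbon C6. C6 is bonded to O2, O2 to C5, and C5 is doubly bonded to the methylene end C8. Apart from the propanoyl group on C9, the atoms of this chain carry only hydrogen.

The reaction as drawn is `CCC(=O)[C:9]([CH2:6][O:2][CH:5]=[CH2:8])=[CH2:7]>>CCC(=O)[C:9](=[CH2:6])[CH2:7][CH2:8][CH:5]=[O:2]`. C8-C7 forms and O2-C6 breaks in the same step. As drawn, C5-O2 rises to a double bond and C6-C9 rises to a double bond, while C8-C5 drops to a single bond and C9-C7 drops to a single bond. The six atoms C8, C5, O2, C6, C9 and C7 make up the reacting ring at the transition state.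

The fork lies in the shape of that ring and in nothing else that the drawing records. Both paths make and break the same bonds. At the saddle point of the one path, the six atoms lie roughly as in the chair form of cyclohexane; at that of the other, they lie roughly as in its boat form.

From the structures alone, the forecaster reasoned that neither end of the array carried a group that could separate the two shapes. The forecaster pictured the boat with its two three-atom fragments lying over one another. It reasoned that this would eclipse C6 with O2 and C7 with C8, and that it would bring a repulsion between filled orbitals at C5 and C9. The forecaster argued that the acyl group on C9 would give up its conjugation to a like degree in both shapes. It reasoned that the same group would add some eclipsing to the chair too. The forecaster expected that the chair path would have the lower barrier, and it expected that the gap would be a typical one for an open-chain substrate of this kind.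

Energies are given in electronic energy at ωB97M-V/def2-TZVP//B3LYP-D3(BJ)/def2-SVP in the gas phase, unless something else is named, and a barrier is counted from the reactant at its lowest located minimum. As to the order of the two barriers, the blind forecast that the chair path would have the lower barrier holds: the barrier in electronic energy above the reactant at its lowest located minimum at ωB97M-V/def2-TZVP//B3LYP-D3(BJ)/def2-SVP in the gas phase on the boat path, 35.6 kcal/mol, is higher than that on the chair path, 31.0 kcal/mol. The blind forecast of 5.0 kcal/mol for the gap by which the chair path would lie below the other, both barriers taken in electronic energy above the reactant at its lowest located minimum at ωB97M-V/def2-TZVP//B3LYP-D3(BJ)/def2-SVP in the gas phase, came out 0.4 kcal/mol too large, which counts as a hit. The chair path is favoured over the boat path, of the paths computed: the barrier in electronic energy above the reactant at its lowest located minimum at ωB97M-V/def2-TZVP//B3LYP-D3(BJ)/def2-SVP in the gas phase of the boat path lies 4.6 kcal/mol above that of the chair path.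

The computed structures allow the two saddle points to be set side by side. Across the bond that forms, C8-C7 at the chair transition state, 2.25 Å, is shorter than that bond at the boat transition state, 2.29 Å. Across the bond that breaks, O2-C6 at the boat transition state, 1.86 Å, is longer than that bond at the chair transition state, 1.82 Å.

For the progress of these bonds, the bond orders are of Wiberg's kind, in the IAO basis, at B3LYP-D3(BJ)/def2-SVP. On that measure, the two paths are about the same in the share of its change in bond order that C8-C7 has made and the share of its change in bond order that O2-C6 has made, all at the transition state. As for the position along the path, the transition state is central in both paths.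

Both paths end in the same product, `C=C(CCC=O)C(=O)CC`. In the calculation, the reaction energy in electronic energy between the separate, relaxed molecules of the two sides at ωB97M-V/def2-TZVP//B3LYP-D3(BJ)/def2-SVP in the gas phase on the chair path, -17.5 kcal/mol, and that on the boat path, -17.5 kcal/mol, are about the same.

A second set of barriers completes the comparison: the barrier in electronic energy above the reactant at its lowest located minimum at B3LYP-D3(BJ)/def2-SVP in the gas phase on the chair path, 27.0 kcal/mol, is lower than that on the boat path, 30.8 kcal/mol.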